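I start at the reactant end, with the whole step written out: `O=[N+]([O-])c1ccc(-c2cc[c:1](-[c:4]3[n:6][o:5][c:2](=O)[o:7]3)cc2)cc1>>O=[C:2]=[O:5].O=[N+]([O-])c1ccc(-c2cc[c:1]([N:6]=[C:4]=[O:7])cc2)cc1`. The step drawn here, read from left to right, is a loss of carbon dioxide from a dioxazolone to an isocyanate (the Lossen type).

I read the reactant. It has a five-membered ring. Going round it I meet C4, N6, O5, C2 and O7. C2 also carries a carbonyl oxygen outside the ring. C4 is attached to C1, a carbon of a benzene ring. That benzene ring bears a second benzene ring, and the second one carries a nitro group.

Now the other side. C1 is attached to N6. N6, C4 and O7 make the isocyanate. C2 and O5 leave as carbon dioxide. So I can count the changes. C1-N6 forms. C1-C4, N6-O5 and C2-O7 break. One bond forms and three break. C4-O7 rises to a double bond. O5-C2 rises to a double bond.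

The numbers come next. What is open is the place of the transition state, the height of the climb and the timing of the bonds. I fix my terms: energies are given in electronic energy at B3LYP-D3(BJ)/def2-SVP in the gas phase, unless something else is named, and a barrier is counted from the minimum at the reactant end of the path. For the bonds, the bond orders are of Wiberg's kind, in the IAO basis and the charges are IAO charges.

I go to the path and keep my eye on C2-O7 and N6-O5. In the calculation, 24% into the stretch of the path in which the bonds change, the electronic energy at B3LYP-D3(BJ)/def2-SVP in the gas phase stands at 37.7 kcal/mol above the minimum at the reactant end of the path; C1-N6 is 2.26 Å long (bond order 0.06), C1-C4 is 1.51 Å long (0.92), N6-O5 is 1.74 Å long (0.62), C2-O7 is 1.93 Å long (0.39).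

Where does the transition state lie? The transition state comes at 36% of the stretch of the path in which the bonds change. Judged by how far the bond changes have come, the transition state is central.

At the transition state, how do the breaking bonds stand against the new one? At the transition state, C1-N6 is less advanced than N6-O5, and C2-O7 is further along than C1-N6 at the transition state. And against C1-C4? At the transition state, N6-O5 is further along than C1-C4, and at the transition state, C1-C4 is less advanced than C2-O7.

I commit to that and move on to the height. How high is the barrier? The calculation gives a barrier in electronic energy above the minimum at the reactant end of the path at B3LYP-D3(BJ)/def2-SVP in the gas phase that comes to 42.3 kcal/mol. Beside it stands a barrier in electronic energy above the minimum at the reactant end of the path at ωB97M-V/def2-TZVP//B3LYP-D3(BJ)/def2-SVP in the gas phase that comes to 44.9 kcal/mol.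

Do the bonds change together or one after the other? Along the path C1-N6 lags behind C2-O7, and along the path C1-N6 lags behind N6-O5. Along the path C2-O7 changes before C1-C4, and along the path C1-C4 lags behind N6-O5. The path runs in one stage.

Where along the stretch does each bond make its change? C2-O7 reaches half of its change at 19% of the stretch of the path in which the bonds change, and N6-O5 reaches half of its change at 29% of that stretch. C1-N6 reaches half of its change at 60% of that stretch, and C1-C4 reaches half of its change at 61% of that stretch.

Now C1-N6 and C1-C4 are the bonds I read. On the computed path, 98% into the stretch of the path in which the bonds change, the electronic energy at B3LYP-D3(BJ)/def2-SVP in the gas phase stands at 16.4 kcal/mol below the minimum at the reactant end of the path; C1-N6 is 1.44 Å long (bond order 0.93), C1-C4 is 2.04 Å long (0.08), N6-O5 is 2.73 Å long (0.00), C2-O7 is 2.57 Å long (0.01). The point at 98% of that stretch is not the path's end: its energy stands 30.0 kcal/mol above the minimum at the product end of the path. The step carries a reaction energy of -46.4 kcal/mol in electronic energy between the minima at the two ends of the path at B3LYP-D3(BJ)/def2-SVP in the gas phase.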